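`COC(=O)c1ccc([C:6]2=[CH:10][CH2:7][CH:1]=[CH:9][CH2:11]2)cc1`

A para-substituted benzene ring bearing a methyl ester group sits on C6 of the six-membered ring in the reaction as drawn: `COC(=O)c1ccc([C:6]2=[CH:10][CH2:7][CH:1]=[CH:9][CH2:11]2)cc1>>COC(=O)c1ccc(-[c:6]2[cH:10][cH:7][cH:1][cH:9][cH:11]2)cc1.[H][H]`. The step drawn here, read from left to right, is a loss of dihydrogen from a cyclohexa-1,4-diene to an arene. C6 carries no hydrogen, and its double bond runs to C10, which bears one hydrogen. C10 is joined to the methylene carbon C7, which holds H7 and a second hydrogen. From C7 the ring continues to C1, which is double-bonded to C9, and each of these two carbons bears one hydrogen. C9 is joined to the second methylene carbon, C11, which holds H11 and a second hydrogen and closes the ring to C6. The two methylene carbons stand opposite each other in the six-membered ring: C11 is bonded directly to the aryl-bearing C6, and C7 is separated from it by C10. No heteroatom stands on any reacting atom. The ester group lies on the other benzene ring, and none of that ring's bonds changes in this step. Two bonds break, H7-C7 and C11-H11, one at each methylene carbon. One bond forms, H7-H11, and it joins the two departing hydrogens as dihydrogen. The four ring bonds drawn single in the reactant, C7-C10, C7-C1, C6-C11 and C11-C9, gain double-bond character. The two drawn double, C10-C6 and C9-C1, drop in bond order. The product has a new benzene ring, linked through C6 to the ester-bearing ring, and C7 and C11 now bear one hydrogen each. The geometries come from B3LYP-D3(BJ)/def2-SVP; the barriers, electronic energies in the gas phase, count from the reactant at its lowest located minimum. 48.4 kcal/mol at B3LYP/def2-SVP, 46.2 kcal/mol at B3LYP-D3(BJ)/def2-SVP: this step's barrier moves by -2.2 kcal/mol between the two. The class's own record, 73 steps computed alike: a median move of -2.3 kcal/mol, eight of ten from -2.5 kcal/mol to -1.8 kcal/mol: this step lies inside that span. For a next step of this class computed alike: add the class's median to the barrier at B3LYP/def2-SVP and allow for 0.5 kcal/mol: in eight of ten or more of these steps the sum lay that near the barrier at B3LYP-D3(BJ)/def2-SVP. For this step the sum is 46.1 kcal/mol and the barrier at B3LYP-D3(BJ)/def2-SVP 46.2 kcal/mol: 0.1 kcal/mol apart, within the allowance; with nothing added the two barriers lie 2.2 kcal/mol apart; this step is itself among the 73 steps counted.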